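Here is what stands on the board: `C[S:8]Cc1ccoc1.C=C[CH2:9][Br:1]>>C=C[CH2:9][S@+:8](C)Cc1ccoc1.[Br-:1]`. The forecaster reasoned that the lone pair on S8 should attack C9 from the side opposite Br1. The forecaster expected bromide to depart while that new bond builds.

Let us read the drawing slowly. S8 carries a methyl group and a methylene group that leads to the furan ring. C9 is the methylene carbon between Br1 and the carbon-carbon double bond. S8-C9 forms and C9-Br1 breaks. On the right stand a sulfonium cation and a bromide anion.

As drawn, from left to right, this step is a bimolecular alkylation of a sulfide by an alkyl halide to a sulfonium salt.

Partner A is `C[S:8]Cc1ccoc1`, which bears S8, and partner B is `C=C[CH2:9][Br:1]`, which bears Br1 and C9.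

The forecaster reasoned that the neighbouring double bond would help at C9 in the transition state. It expected the soft, polarizable sulfur to be a good match for the carbon of an alkyl bromide. The forecaster judged that a furan ring one carbon away from S8 would neither hinder the attack nor pull much electron density from the lone pair. Bromide should be a good leaving group. The forecaster concluded that these features should ease the barrier above the complex of the two partners, and it guessed a figure. The forecaster pictured both partial bonds stretched at the saddle point, and it guessed a length for each. The forecaster reasoned that ions stabilized by the solvent would let the transition state stay away from the product end. It expected bond making and bond breaking to be comparable in extent, and it concluded that the transition state should be central.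

Now we turn to the calculation, and we take the lengths first. For the bond that has to break, we write C9-Br1 at 2.01 Å at the reactant end of the path and then C9-Br1 at 2.63 Å at the transition state. The forecast of 2.47 Å for C9-Br1 came out 0.16 Å too short.

On the forming bond, the optimised structure has S8-C9 at 2.59 Å. The forecast of 2.35 Å for S8-C9 came out 0.24 Å too short. Its end point on our sketch is S8-C9 at 1.84 Å at the product end of the path.

The saddle point itself has a single imaginary frequency of 275i cm-1. S8-C9 makes up 54% of the stretching of the two forming and breaking bonds in the imaginary mode, and C9-Br1 makes up 46% of the stretching of the two forming and breaking bonds in the imaginary mode. Along the path the bonds change in one stage.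

For the electrons we need a convention: the charges are IAO charges and the bond orders are of Wiberg's kind, in the IAO basis, at B3LYP-D3(BJ)/ma-def2-SVP (with p functions on hydrogen). The saddle point carries a bond order of 0.32 for S8-C9 at the transition state and a bond order of 0.37 for C9-Br1. S8-C9 has covered 34% of the way to its product bond order, and C9-Br1 has covered 61% of the way to its product bond order. By this measure bond breaking runs ahead of bond making, whereas the forecaster expected the two to be comparable in extent. The two forming and breaking bonds have made 47% of their change in bond order on average.

What of the transition state as a whole? The blind forecast that the transition state would be central holds: the saddle point is central.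

Where does the charge sit along the way? S8 has a charge of 0.03 e on S8 at the reactant end of the path and a charge of 0.24 e on S8 at the transition state. C9 has a charge of -0.24 e on C9 at the reactant end of the path and a charge of -0.13 e on C9 at the transition state. Br1 has a charge of -0.15 e on Br1 at the reactant end of the path and a charge of -0.67 e on Br1 at the transition state. For the orbitals of the two partners, the gap from the HOMO of partner B to the LUMO of partner A at B3LYP-D3(BJ)/ma-def2-SVP (with p functions on hydrogen), 7.2 eV, is larger than the gap from the HOMO of partner A to the LUMO of partner B at B3LYP-D3(BJ)/ma-def2-SVP (with p functions on hydrogen), 5.0 eV.

Now the energies, and we begin with the convention. Barriers are counted from the complex of the two partners; unless something else is named they are given in electronic energy, in a conductor-like polarizable continuum model of acetonitrile, at ωB97M-V/def2-TZVP//B3LYP-D3(BJ)/ma-def2-SVP (with p functions on hydrogen); the geometries were optimised in that medium too.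

For the step as a whole we write down a reaction energy in electronic energy between the minima at the two ends of the path at ωB97M-V/def2-TZVP//B3LYP-D3(BJ)/ma-def2-SVP (with p functions on hydrogen) in a conductor-like polarizable continuum model of acetonitrile that comes to -8.3 kcal/mol.

What does the saddle point cost each partner? The electronic distortion energy of partner B at B3LYP-D3(BJ)/ma-def2-SVP (with p functions on hydrogen) in a conductor-like polarizable continuum model of acetonitrile, 16.4 kcal/mol, is larger than that of partner A, 0.3 kcal/mol. Next on the board comes an electronic interaction energy of -10.2 kcal/mol between the two distorted partners at the transition state at B3LYP-D3(BJ)/ma-def2-SVP (with p functions on hydrogen) in a conductor-like polarizable continuum model of acetonitrile.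

The medium enters as well: going from the gas phase to a conductor-like polarizable continuum model of acetonitrile at B3LYP-D3(BJ)/ma-def2-SVP (with p functions on hydrogen), both on the geometries optimised in a conductor-like polarizable continuum model of acetonitrile, in electronic energy, lowers the barrier, counted from the separated molecules, by 9.4 kcal/mol.

Let us finish with the height above the complex, level by level.

The barrier in electronic energy above the complex of the two partners in a conductor-like polarizable continuum model of acetonitrile, always with the saddle point and the minima on both sides as optimised at B3LYP-D3(BJ)/ma-def2-SVP (with p functions on hydrogen), comes to 11.4 kcal/mol at B3LYP-D3(BJ)/ma-def2-SVP (with p functions on hydrogen), 11.7 kcal/mol at B3LYP-D3(BJ)/def2-TZVP, 19.1 kcal/mol at M06-2X/def2-TZVP, 19.4 kcal/mol at ωB97X-D/def2-TZVP and 19.3 kcal/mol at ωB97M-V/def2-TZVP.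

The blind forecast of 16.0 kcal/mol for the barrier in electronic energy above the complex of the two partners at ωB97M-V/def2-TZVP//B3LYP-D3(BJ)/ma-def2-SVP (with p functions on hydrogen) in a conductor-like polarizable continuum model of acetonitrile came out 3.3 kcal/mol too low.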